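Question: in the step `CS[C:3](=[S:7])[O:9][c:6]1ccc(F)cc1>>CS[C:3]([S:7][c:6]1ccc(F)cc1)=[O:9]`, which bonds are new, which are gone, and where does this step stand within its class?

C3 in the left-hand molecule has three partners: the sulfur of a methylsulfanyl group, S7 by a double bond, and O9 by a single bond. O9 in turn is the link to C6, a carbon of a benzene ring; the ring bears a fluorine atom on the carbon opposite C6, and the two ring carbons flanking C6 each carry a hydrogen atom. S7 on this side has C3 as its sole partner.

The step drawn here, read from left to right, is a 1,3 shift of an aryl group from oxygen to sulfur in O-aryl thiono compounds.

The right-hand molecule is an isomer of the left-hand one and a carbonyl compound: O9 is the terminal atom on C3, and C3 has two sulfur atoms on it, the methylsulfanyl sulfur and S7. S7 bridges C3 and C6, and the fluorinated ring stands on it. One bond is new on the product side, C6-S7. One bond is gone, C6-O9. Within the chain of S7, C3 and O9, O9-C3 rises to a double bond and C3-S7 drops to a single bond. Neither molecule carries a formal charge.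

Each reaction energy is taken between the reactant and the product, each at its lowest located minimum; both levels are run on one set of geometries, from B3LYP-D3(BJ)/def2-SVP; the comparison is of electronic energies in the gas phase. At B3LYP-D3(BJ)/def2-SVP this step's reaction energy is -13.9 kcal/mol; at B3LYP-D3(BJ)/def2-TZVP it is -16.3 kcal/mol; the shift is -2.4 kcal/mol. Over 253 counted steps of this class, the median shift is -2.4 kcal/mol, with eight of ten between -2.9 kcal/mol and -2.2 kcal/mol; this step, not one of those counted, lies inside that span. Given a further step of the class, the reaction energy at B3LYP-D3(BJ)/def2-TZVP is estimated as the one at B3LYP-D3(BJ)/def2-SVP less 2.4 kcal/mol; 0.5 kcal/mol is the margin (how far that span reaches from its median); the margin tells how well the one level can stand in for the other in this class, not how accurate either is. On this step -13.9 kcal/mol less 2.4 kcal/mol gives -16.3 kcal/mol, which is the value computed at B3LYP-D3(BJ)/def2-TZVP to the tenth; the rule aside, 2.4 kcal/mol separates the value at B3LYP-D3(BJ)/def2-SVP from the value at B3LYP-D3(BJ)/def2-TZVP.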